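We read the drawing before anything else: `N#Cc1cccc([C:9]2=[CH:6][CH2:2][S:7](=O)(=O)[CH2:10][CH:5]=[CH:4]2)c1>>N#Cc1cccc(/[C:9]([CH:6]=[CH2:2])=[CH:4]/[CH:5]=[CH2:10])c1.O=[S:7]=O`. The ring on the left has seven members. S7 carries two oxygens and sits between two methylene ends, C2 and C10. Across the ring, C9 carries a benzene ring with a cyano group in the meta position, and its ring neighbours C6 and C4 each bear one hydrogen. Two bonds must break, C2-S7 and C10-S7, and S7 leaves with its oxygens as sulfur dioxide. We then follow the carbons on the board: C2-C6 rises to a double bond, C9-C4 rises to a double bond, C5-C10 rises to a double bond; C6-C9 drops to a single bond and C4-C5 drops to a single bond.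

The step drawn here, read from left to right, is a cheletropic loss of sulfur dioxide from a 2,7-dihydrothiepine 1,1-dioxide to a hexa-1,3,5-triene whose middle double bond is cis along the chain.

What would we say before any numbers? The forecaster reasoned that both carbon-sulfur bonds would break in one allowed motion with no pericyclic penalty. The forecaster argued that a seven-membered ring should bring the barrier down relative to a five-membered one. It expected the conjugation of the triene to be felt already at the transition state. For the overall energy, the forecaster reasoned that trading the carbon-sulfur bonds for new carbon-carbon pi bonds should cost energy. It expected the conjugation of the triene to offset much of that cost. It judged that the step should still end uphill in electronic energy.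

Now we turn to the numbers. What follows is electronic energy at ωB97M-V/def2-TZVP on geometries from B3LYP-D3(BJ)/def2-SVP in the gas phase wherever nothing else is named, with each barrier counted from the reactant at its lowest located minimum. For the climb itself, the calculation gives a barrier of 37.3 kcal/mol in electronic energy above the reactant at its lowest located minimum at ωB97M-V/def2-TZVP//B3LYP-D3(BJ)/def2-SVP in the gas phase. The blind forecast of 27.0 kcal/mol for the barrier in electronic energy above the reactant at its lowest located minimum at ωB97M-V/def2-TZVP//B3LYP-D3(BJ)/def2-SVP in the gas phase came out 10.3 kcal/mol too low.

Let us walk through the kinds of energy on the board. Zero-point energy comes first, and there we write a barrier of 34.5 kcal/mol in electronic energy with zero-point energy above the reactant at its lowest located minimum at ωB97M-V/def2-TZVP//B3LYP-D3(BJ)/def2-SVP in the gas phase. Enthalpy is next, with a barrier of 35.2 kcal/mol in enthalpy above the reactant at its lowest located minimum at ωB97M-V/def2-TZVP//B3LYP-D3(BJ)/def2-SVP in the gas phase. Then we reach a barrier of 33.4 kcal/mol in free energy (harmonic, 1 atm) above the reactant at its lowest located minimum at ωB97M-V/def2-TZVP//B3LYP-D3(BJ)/def2-SVP in the gas phase. Changing the standard state, we write a barrier of 33.4 kcal/mol in free energy (harmonic, 1 M) above the reactant at its lowest located minimum at ωB97M-V/def2-TZVP//B3LYP-D3(BJ)/def2-SVP in the gas phase.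

The treatment of low modes after Grimme places each vibration's entropy between that of a harmonic oscillator and that of a free rotor, the softer the vibration the closer to the rotor, while zero-point energy and enthalpy stay harmonic. With that treatment we have a barrier of 33.6 kcal/mol in free energy (low modes after Grimme, 1 atm) above the reactant at its lowest located minimum at ωB97M-V/def2-TZVP//B3LYP-D3(BJ)/def2-SVP in the gas phase. At the other standard state we have a barrier of 33.6 kcal/mol in free energy (low modes after Grimme, 1 M) above the reactant at its lowest located minimum at ωB97M-V/def2-TZVP//B3LYP-D3(BJ)/def2-SVP in the gas phase.

Where does the step lead? We start with a 12.5 kcal/mol reaction energy in electronic energy between the minima at the two ends of the path at B3LYP-D3(BJ)/def2-SVP in the gas phase. We then note a 22.8 kcal/mol reaction energy in electronic energy between the minima at the two ends of the path at ωB97M-V/def2-TZVP//B3LYP-D3(BJ)/def2-SVP in the gas phase. We finally write a 21.0 kcal/mol reaction energy in electronic energy between the separate, relaxed molecules of the two sides at ωB97M-V/def2-TZVP//B3LYP-D3(BJ)/def2-SVP in the gas phase. The blind forecast of 6.0 kcal/mol for the reaction energy in electronic energy between the separate, relaxed molecules of the two sides at ωB97M-V/def2-TZVP//B3LYP-D3(BJ)/def2-SVP in the gas phase came out 15.0 kcal/mol too low.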